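The forecaster saw what a chemist sees on the page: the structures, the bonds that change, the level and the medium. It saw not one number from the calculation. The drawing is this: `CO[B:1](OC)[CH2:3]/[CH:4]=[CH:8]/Br>>CO[B:1](OC)[C@@H:8](Br)[CH:4]=[CH2:3]`. The step drawn here, read from left to right, is a 1,3-borotropic shift of an allylboron compound. Read it atom by atom. On the left, B1 carries two methoxy groups and is joined to the methylene carbon C3. C3 is joined to C4, and C4 is double bonded to C8, which bears the bromine. On the right, B1 and its two methoxy groups sit on C8, the bromine stays on C8, and the double bond lies between C3 and C4, leaving a terminal methylene end. So B1-C8 forms and B1-C3 breaks, while C3-C4 rises to a double bond and C4-C8 drops to a single bond.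

From that drawing the forecaster pictured boron moving across the three carbons, with B1 bridging C3 and C8 at the transition state. It reasoned that the empty p orbital on boron should do the work by reaching for the end of the alkene. It reasoned that the two methoxy groups would feed lone-pair density into that orbital and blunt the pull of the boron. That should put the barrier clearly above that of a boron bearing only alkyl groups. The forecaster thought that the bromine on C8 would help a little by taking up some negative charge at that carbon. The forecaster expected the two partial boron-carbon bonds to be essentially equal and the transition state to be central. The forecaster assumed that each partial bond would be a normal boron-carbon single bond stretched by the same share. Both bonds should then share one length.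

Now to the calculation, and to the bond that has to go. The minimum on the left has B1-C3 at 1.59 Å at the reactant end of the path. The optimised saddle point, with a single imaginary frequency of 529i cm-1, has B1-C3 at 1.93 Å at the transition state. The forecast of 2.15 Å for B1-C3 came out 0.22 Å too long. The bond being made comes next. The minimum on the right has B1-C8 at 1.60 Å at the product end of the path, and the saddle point has B1-C8 at 1.86 Å at the transition state. The forecast of 2.15 Å for B1-C8 came out 0.29 Å too long.

Lengths tell one part of the story, and bond orders tell another. The bond orders are of Wiberg's kind, in the IAO basis and the charges are IAO charges, at B3LYP-D3(BJ)/def2-SVP. On that scale the saddle point shows a bond order of 0.51 for B1-C8 at the transition state and a bond order of 0.45 for B1-C3. The carbon chain has a bond order of 1.33 for C3-C4 and a bond order of 1.24 for C4-C8. Counted against the two ends of the path, B1-C8 has made 55% of its change in bond order, and B1-C3 has made 54% of its change in bond order. On average the two forming and breaking bonds stand at 54% of their change in bond order. The blind forecast that the transition state would be central holds: the saddle point is central. At the transition state, B1-C8 and B1-C3 are about equally far along. B1-C8 makes up 49% of the stretching of the two forming and breaking bonds in the imaginary mode, and B1-C3 makes up 51% of the stretching of the two forming and breaking bonds in the imaginary mode.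

That leaves the cost of the move. Unless something else is named, an energy here is an electronic energy at ωB97M-V/def2-TZVP on geometries from B3LYP-D3(BJ)/def2-SVP in the gas phase, and a barrier is counted from the minimum at the reactant end of the path. The step comes with a reaction energy of 3.5 kcal/mol in electronic energy between the minima at the two ends of the path at ωB97M-V/def2-TZVP//B3LYP-D3(BJ)/def2-SVP in the gas phase. A chemist asks next about the solvent. Going from the gas phase to a conductor-like polarizable continuum model of toluene at B3LYP-D3(BJ)/def2-SVP, in electronic energy, moves the barrier, counted from the reactant at its lowest located minimum, by 0.6 kcal/mol, which counts as about the same. Going from the gas phase to a conductor-like polarizable continuum model of acetonitrile at B3LYP-D3(BJ)/def2-SVP, in electronic energy, lowers the barrier, counted from the reactant at its lowest located minimum, by 1.2 kcal/mol. On the choice of method, keeping the structures of the saddle point and of the minima on both sides as B3LYP-D3(BJ)/def2-SVP gave them, the barrier in electronic energy above the minimum at the reactant end of the path in the gas phase is 43.1 kcal/mol at B3LYP-D3(BJ)/def2-SVP, 44.0 kcal/mol at B3LYP-D3(BJ)/6-31G(d), 40.4 kcal/mol at PBE0-D3(BJ)/def2-TZVP, 43.2 kcal/mol at ωB97X-D/def2-TZVP and 42.2 kcal/mol at ωB97M-V/def2-TZVP. The blind forecast of 32.0 kcal/mol for the barrier in electronic energy above the minimum at the reactant end of the path at ωB97M-V/def2-TZVP//B3LYP-D3(BJ)/def2-SVP in the gas phase came out 10.2 kcal/mol too low.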